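Student: If a paper quotes a barrier for this fragmentation, how much does that number depend on the level it was taken at?

Tutor: Start with the bonds. In `N#C[C@@H:6]([CH3:7])[CH2:3][CH:8]=[O:1]` two bonds break, C7-H7 and C6-C3, and one new bond forms, O1-H7. Alongside these, C7-C6 rises to a double bond, C3-C8 rises to a double bond, and C8-O1 drops to a single bond. Read it off the drawing: H7 sits on the methyl carbon C7, C7 is joined to C6, C6 to C3, C3 to the aldehyde carbon C8, and C8 carries O1. When H7 passes to O1, the chain is cut between C6 and C3, so two molecules come out: `[CH2:7]=[CH:6]C#N`, which keeps the cyano group on C6, and `[CH2:3]=[CH:8][OH:1]`, which holds the new hydroxyl group. At the saddle point the reacting atoms O1, H7, C7, C6, C3 and C8 form a ring of six atoms.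

Now to your question. The saddle point and the minima on both sides of it were optimised once, and every other level is an energy taken on those same structures. Before any number, the convention: unless something else is named, an energy here is an electronic energy at B3LYP-D3(BJ)/def2-SVP in the gas phase, and a barrier is counted from the minimum at the reactant end of the path.

How high is the climb at the level that found the geometries? The calculation gives a barrier in electronic energy above the minimum at the reactant end of the path at B3LYP-D3(BJ)/def2-SVP in the gas phase that comes to 54.4 kcal/mol. What does the step cost between its two ends? The calculation gives a 29.4 kcal/mol reaction energy in electronic energy between the minima at the two ends of the path at B3LYP-D3(BJ)/def2-SVP in the gas phase.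

What happens when the dispersion term is left off? Then the calculation gives a barrier in electronic energy above the minimum at the reactant end of the path at B3LYP/def2-SVP//B3LYP-D3(BJ)/def2-SVP in the gas phase that comes to 55.3 kcal/mol. For the reaction energy it gives a 26.6 kcal/mol reaction energy in electronic energy between the minima at the two ends of the path at B3LYP/def2-SVP//B3LYP-D3(BJ)/def2-SVP in the gas phase. As for the shift, at B3LYP-D3(BJ)/def2-SVP, in electronic energy, the D3(BJ) dispersion term moves the barrier, counted from the minimum at the reactant end of the path, by 0.9 kcal/mol, which counts as about the same.

And with the other level on those structures? The calculation gives a barrier in electronic energy above the minimum at the reactant end of the path at M06-2X/def2-TZVP//B3LYP-D3(BJ)/def2-SVP in the gas phase that comes to 59.4 kcal/mol. The two ends of the path are then separated by a 29.5 kcal/mol reaction energy in electronic energy between the minima at the two ends of the path at M06-2X/def2-TZVP//B3LYP-D3(BJ)/def2-SVP in the gas phase. Set against the starting level, going from B3LYP-D3(BJ)/def2-SVP to M06-2X/def2-TZVP//B3LYP-D3(BJ)/def2-SVP, in electronic energy in the gas phase, raises the barrier, counted from the minimum at the reactant end of the path, by 5.1 kcal/mol.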